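Notes to self on the fragmentation `N#[C:3][CH2:7][CH2:9][CH:2]=O>>[CH2:7]=[CH2:9].N#[C:3][CH:2]=O`. The forecaster could see the drawn structures, the list of bonds that change, and the method that the numbers were to refer to. It could see no energy, no geometry and no bond order from the calculation.

What the drawing says: in `N#[C:3][CH2:7][CH2:9][CH:2]=O` the four carbons C3, C7, C9 and C2 make a chain, with the cyano nitrogen on C3 and the aldehyde oxygen on C2. The products are `[CH2:7]=[CH2:9]` and `N#[C:3][CH:2]=O`. To get there, C7-C3 breaks, C9-C2 breaks, and C2-C3 forms between the two chain ends. C9-C7 rises to a double bond in the departing alkene. The reacting atoms form a ring of four atoms at the transition state.

Now the forecast, retold. The forecaster reasoned that an exchange of two single bonds through a square of four carbons is forbidden by orbital symmetry for a thermal process. It expected a heavy penalty from this, since neither the old nor the new bonds should be in good shape at the saddle point. The forecaster thought that radical character would collect on C2 and C3. It reasoned that the cyano group and the aldehyde oxygen could spread such unpaired density out, so that the barrier should come down somewhat against a plain alkane chain. The forecaster assumed that the two methylene carbons would give no help. The forecaster judged that both products are ordinary closed-shell molecules, so the saddle point should lie roughly midway along the path. From that midway placement it guessed stretched values for the new bond C2-C3 and for the breaking bond C7-C3, as the sides of a nearly symmetric square.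

On to the calculation, geometry to begin with. The new bond is the thing that closes the four-membered ring. The optimised saddle point has a C2-C3 distance of 1.75 Å at the transition state, on its way to a C2-C3 distance of 1.48 Å at the product end of the path. For this closing contact, the blind forecast of 2.15 Å for C2-C3 at the transition state is 0.40 Å longer than the calculated value.

Next the bond from the cyano carbon to its methylene neighbour. It starts from a C7-C3 distance of 1.47 Å at the reactant end of the path, and the saddle point shows a C7-C3 distance of 2.06 Å at the transition state. The forecast of 2.10 Å for C7-C3 is 0.04 Å longer than the calculated value and counts as a hit.

The other breaking bond had no committed value, but I want it in my notes for the shape of the ring: C7-C3 at the transition state, 2.06 Å, is longer than C9-C2, 1.77 Å. Also worth keeping: C2-C3 at the transition state, 1.75 Å, and C9-C2, 1.77 Å, are about the same.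

How far has each bond come in electronic terms? A definition is needed here: bond orders are Wiberg bond orders in the IAO basis and charges are IAO charges, at B3LYP-D3(BJ)/def2-SVP. For the breaking pair, C7-C3 has covered 70% of the way to its product bond order at the transition state, while C9-C2 has covered 38% of the way to its product bond order. For the new bond, C2-C3 has covered 62% of the way to its product bond order. The alkene in the making carries a C9-C7 bond order of 1.26. As an overall figure, on average the three forming and breaking bonds stand at 57% of their change in bond order, and the computed structure comes with a synchronicity of 0.83 at the transition state. Regarding where the saddle point lies on the path: the blind forecast that the transition state would be central holds: the saddle point is central.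

Finally the energy. The convention for these notes: barriers are counted from the minimum at the reactant end of the path; unless something else is named they are given in electronic energy, in the gas phase, at ωB97M-V/def2-TZVP//B3LYP-D3(BJ)/def2-SVP. The cheap level that supplied the geometry yields an 85.0 kcal/mol barrier in electronic energy above the minimum at the reactant end of the path at B3LYP-D3(BJ)/def2-SVP in the gas phase. A second functional on the same structures returns an 88.3 kcal/mol barrier in electronic energy above the minimum at the reactant end of the path at M06-2X/def2-TZVP//B3LYP-D3(BJ)/def2-SVP in the gas phase. The number I will quote for this step is an 88.6 kcal/mol barrier in electronic energy above the minimum at the reactant end of the path at ωB97M-V/def2-TZVP//B3LYP-D3(BJ)/def2-SVP in the gas phase. Set against that value, the blind forecast of 72.0 kcal/mol for the barrier in electronic energy above the minimum at the reactant end of the path at ωB97M-V/def2-TZVP//B3LYP-D3(BJ)/def2-SVP in the gas phase lies 16.6 kcal/mol under the calculated value.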